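`COc1cccc([C:7](=[O:6])[CH:9]=[C:4]=[O:1])c1.C[C:5]#[CH:8]`

A methoxy-bearing phenyl ring sits on carbon C7 and a methyl group sits on carbon C5 in the reaction as drawn: `COc1cccc([C:7](=[O:6])[CH:9]=[C:4]=[O:1])c1.C[C:5]#[CH:8]>>COc1cccc(-[c:7]2[o:6][cH:8][c:5](C)[c:4](=[O:1])[cH:9]2)c1`.

The step drawn here, read from left to right, is a [4+2] cycloaddition of an alpha-oxoketene with an alkyne to a 4H-pyran-4-one.

What does each molecule bring? One reactant is built on a chain of three carbons: C7, C9 and C4. C7 is a ketone carbon, double-bonded to O6 and joined to the phenyl ring, whose methoxy group stands meta to the ring carbon that bears C7. C9 bears one hydrogen and links C7 to C4. C4 is the ketene carbon, double-bonded to both C9 and O1. The other reactant is propyne, a terminal alkyne: C5 bears the methyl group, C8 bears one hydrogen, and a triple bond joins the two.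

Which atoms of the two molecules become bonded? Two bonds form. O6-C8 joins the ketone oxygen to the hydrogen-bearing end of the alkyne. C4-C5 joins the ketene carbon to the methyl-bearing end.

What happens to the bonds between these atoms? O6-C7 drops to a single bond. C7-C9 rises to a double bond. C9-C4 drops to a single bond. C8-C5 drops from a triple to a double bond.

What is new in the product? It has a new six-membered ring with O6 as the ring oxygen. The phenyl ring is on C7, the methyl group is on C5, and O1 is a carbonyl oxygen on C4. C8 and C9 each bear one hydrogen.

B3LYP-D3(BJ)/def2-SVP, gas phase, for energies, geometries and harmonic frequencies alike; in this class two molecules meet at the saddle point, and both barriers count from the separated molecules. Zero-point energy is what a molecule's vibrations keep at absolute zero; a barrier takes in its change from starting point to saddle point. The barrier goes from 17.5 kcal/mol in electronic energy to 18.8 kcal/mol with zero-point energy: by +1.3 kcal/mol. 239 reactions of the class are counted: their median correction is +1.0 kcal/mol, and four of five run from +0.7 kcal/mol to +1.3 kcal/mol. A margin of 0.3 kcal/mol around the electronic barrier plus 1.0 kcal/mol took in at least four in five of these reactions: keep it for a further reaction. For this reaction the sum is 18.5 kcal/mol, the computed barrier 18.8 kcal/mol: a gap of 0.3 kcal/mol, inside the margin. B3LYP-D3(BJ)/def2-SVP puts this step's electronic barrier too low: on the same geometries ωB97M-V/def2-TZVP gives 25.8 kcal/mol.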